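Let us start with what sits on the reacting atoms in `Fc1cc(F)cc([C:8]#[C:9][CH2:1][S:5][CH:6]=[CH2:3])c1`. C8 and C9 are the two carbons of the triple bond. C8 carries the 3,5-difluorophenyl ring directly. C9 carries the methylene carbon C1, C1 is bonded to the sulfur S5, and S5 carries a vinyl group made of C6 and the terminal methylene C3. Walk along that line and we have a chain of six atoms, C8, C9, C1, S5, C6 and C3, with C3 and C8 at its two ends.

Now we write the whole change as drawn: `Fc1cc(F)cc([C:8]#[C:9][CH2:1][S:5][CH:6]=[CH2:3])c1>>Fc1cc(F)cc([C:8]([CH2:3][CH:6]=[S:5])=[C:9]=[CH2:1])c1`. C3-C8 forms and S5-C1 breaks, and the reacting atoms form a ring of six atoms at the transition state. Reading the two sides of the arrow, C3-C6 drops to a single bond and C6-S5 rises to a double bond, which leaves a thioaldehyde end on the new chain. C1-C9 rises to a double bond as well. C9-C8 is drawn triple on the left and double on the right, so C1, C9 and C8 end up as an allene. For this member the product is `C=C=C(CC=S)c1cc(F)cc(F)c1`.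

All five members make this same drawn change, and only the group on C8 varies. Beside the 3,5-difluorophenyl member we write the propyl member, `[CH2:3]=[CH:6][S:5][CH2:1][C:9]#[C:8]CCC`, the benzyl member, `[CH2:3]=[CH:6][S:5][CH2:1][C:9]#[C:8]Cc1ccccc1`, the methoxymethyl member, `[CH2:3]=[CH:6][S:5][CH2:1][C:9]#[C:8]COC`, and the 3-(trifluoromethyl)phenyl member, `[CH2:3]=[CH:6][S:5][CH2:1][C:9]#[C:8]c1cccc(C(F)(F)F)c1`. Two families appear on the board. In the 3,5-difluorophenyl and 3-(trifluoromethyl)phenyl members a benzene ring is bonded straight to C8, and its substituents stand meta to that bond. In the propyl, benzyl and methoxymethyl members a methylene carbon is bonded to C8. That methylene carries an ethyl chain in the propyl member, a phenyl ring in the benzyl member and a methoxy oxygen in the methoxymethyl member. In every case the variation stands on one of the two atoms of the new bond, and C9 separates it from C1, the carbon that gives up sulfur.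

Before any number goes up, let us hear a blind forecast made from the structures alone. The forecaster reasoned along two lines. The forecaster reasoned that a group able to conjugate with the developing allene would lower the barrier. An aryl ring on C8 should do this, and an alkyl group could not. A second effect was expected from the bond-breaking side. The forecaster pictured the C1-C9-C8 fragment as somewhat electron-poor and the sulfur fragment as carrying the excess. Inductively withdrawing groups near C8 should then raise the barrier in both families. The forecaster judged that conjugation would dominate for the two ring-bearing members, so both should sit below the other three. The forecaster reasoned that one meta trifluoromethyl group would pull on its ring somewhat less than two meta fluorines, so the 3-(trifluoromethyl)phenyl member should come lowest and the 3,5-difluorophenyl member next. Propyl should be the lowest of the other three as a plain donor. The forecaster expected a mild withdrawing pull from the phenyl ring of the benzyl member, which would put it slightly above propyl. The forecaster thought that the oxygen of the methoxymethyl member would exert the strongest inductive withdrawal in the set, so this member should have the highest barrier.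

Time to put energies on the board. What follows is electronic energy at ωB97M-V/def2-TZVP on geometries from B3LYP-D3(BJ)/def2-SVP in the gas phase, with each barrier counted from the reactant at its lowest located minimum, wherever nothing else is named. With that agreed, we come to the sequence of the five. The blind forecast that the barriers would rise in the order the 3-(trifluoromethyl)phenyl member, the 3,5-difluorophenyl member, the propyl member, the benzyl member and the methoxymethyl member does not hold: in rising order of the barrier in electronic energy above the reactant at its lowest located minimum at ωB97M-V/def2-TZVP//B3LYP-D3(BJ)/def2-SVP in the gas phase: the methoxymethyl member, 26.1 kcal/mol; the benzyl member, 27.2 kcal/mol, and the propyl member, 28.1 kcal/mol, about the same; the 3,5-difluorophenyl member, 29.2 kcal/mol, and the 3-(trifluoromethyl)phenyl member, 29.2 kcal/mol, about the same. The board now carries a range of 3.1 kcal/mol between the lowest and the highest value of the barrier in electronic energy above the reactant at its lowest located minimum at ωB97M-V/def2-TZVP//B3LYP-D3(BJ)/def2-SVP in the gas phase in the series.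

We keep those barriers in view and take one further quantity at a time, beginning with the energy of the overall change. In rising order of the reaction energy in electronic energy between the reactant and the product, each at its lowest located minimum at ωB97M-V/def2-TZVP//B3LYP-D3(BJ)/def2-SVP in the gas phase: the methoxymethyl member, -5.3 kcal/mol, and the benzyl member, -5.2 kcal/mol, and the 3,5-difluorophenyl member, -4.7 kcal/mol, and the 3-(trifluoromethyl)phenyl member, -4.4 kcal/mol, about the same; the propyl member, -3.2 kcal/mol.

We leave those numbers standing and turn to the geometry of the saddle point, beginning with the bond that breaks. In rising order of the length of S5-C1 at the transition state: the methoxymethyl member, 2.28 Å, and the benzyl member, 2.30 Å, and the propyl member, 2.31 Å, about the same; the 3,5-difluorophenyl member, 2.36 Å, and the 3-(trifluoromethyl)phenyl member, 2.36 Å, about the same.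

Does the S5-C1 distance at the transition state go along with the barrier?

Among the five members, in every pair that differs in both, the lower barrier in electronic energy above the reactant at its lowest located minimum at ωB97M-V/def2-TZVP//B3LYP-D3(BJ)/def2-SVP in the gas phase goes with the shorter S5-C1 distance at the transition state; in two further pairs the barrier differs though that distance does not.

Now the other drawn bond, C3-C8, the one that closes the ring. The optimised structures show a C3-C8 distance of 2.09 Å at the transition state of the propyl member, a C3-C8 distance of 2.09 Å at the transition state of the benzyl member and a C3-C8 distance of 2.09 Å at the transition state of the methoxymethyl member. The two members with a ring bonded to C8 show a C3-C8 distance of 2.11 Å at the transition state of the 3,5-difluorophenyl member and a C3-C8 distance of 2.11 Å at the transition state of the 3-(trifluoromethyl)phenyl member.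

Distances are one way of locating a saddle point, and bond orders give us another. For those, bond orders are Wiberg bond orders in the IAO basis, at B3LYP-D3(BJ)/def2-SVP. The transition state is central in all five members. We go through the members one line at a time on the board, with both drawn bonds on each line. C3-C8 has made 40% of its change in bond order at the transition state of the 3,5-difluorophenyl member, and S5-C1 has made 55% of its change in bond order. Then C3-C8 has made 41% of its change in bond order at the transition state of the propyl member, and S5-C1 has made 51% of its change in bond order. On the third line we write that C3-C8 has made 41% of its change in bond order at the transition state of the benzyl member, and S5-C1 has made 50% of its change in bond order. The fourth line says that C3-C8 has made 40% of its change in bond order at the transition state of the methoxymethyl member, and S5-C1 has made 49% of its change in bond order. Then, to complete the board, C3-C8 has made 40% of its change in bond order at the transition state of the 3-(trifluoromethyl)phenyl member, and S5-C1 has made 55% of its change in bond order.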